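The cyclobutyl member: `C1CC(C[C:7](=[O:5])[CH2:1][SiH3:9])C1>>C1CC(C[C:7]([O:5][SiH3:9])=[CH2:1])C1`. The (methoxycarbonyl)methyl member: `COC(=O)CC[C:7](=[O:5])[CH2:1][SiH3:9]>>COC(=O)CC[C:7]([O:5][SiH3:9])=[CH2:1]`. The pair shown is made of two reactions of a single class: from left to right as drawn, a 1,3-shift of a silyl group from carbon to oxygen each time.

Same in both reactions: the four atoms C1, C7, O5 and Si9 are where the bonds change, and the labels mean the same thing in each. Left-hand side: a ketone. O5 is double-bonded to C7, C7 is joined to the methylene carbon C1, and C1 carries the silyl group through Si9. Right-hand side: a silyl enol ether. Si9 sits on O5, and C1 is a terminal methylene. New on the right: Si9-O5. Gone from the left: Si9-C1. C1-C7 rises to a double bond, and C7-O5 drops to a single bond.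

The one group that changes is at the end of the chain on C7. The cyclobutyl member has a cyclobutyl ring there, attached through one ring carbon. The (methoxycarbonyl)methyl member has a methylene carrying a methyl ester. In each member, this group is attached to an unlabelled methylene, and that methylene is bonded to C7. The group is on none of the atoms whose bonds change and next to none of them: that one methylene separates it from C7, on the left-hand side and on the right-hand side.

The structures of reactants and products were optimised once, in the gas phase, and both media use them; lower means further towards the negative; at 1.0 kcal/mol or less apart, two reaction energies are too close to call; only the medium changes; the reaction energies stay electronic and at B3LYP-D3(BJ)/def2-SVP; one definition serves both members: right-hand side less left-hand side, taken between the reactant and the product, each at its lowest located minimum. Taken in the gas phase, the reaction energy is -5.0 kcal/mol in the cyclobutyl member's case and -3.9 kcal/mol in the (methoxycarbonyl)methyl member's; the difference comes to 1.1 kcal/mol, and the lower value belongs to the cyclobutyl member. The reaction energies in a conductor-like polarizable continuum model of acetonitrile are -2.3 kcal/mol (the cyclobutyl member) and -1.8 kcal/mol (the (methoxycarbonyl)methyl member): too close to call, the difference being 0.5 kcal/mol. Run the (methoxycarbonyl)methyl member's reaction forwards and the cyclobutyl member's backwards, on paper: the energy of that exchange is the (methoxycarbonyl)methyl member's reaction energy less the cyclobutyl member's. The shifts from the gas phase to the conductor-like model of acetonitrile are +2.7 kcal/mol (the cyclobutyl member) and +2.1 kcal/mol (the (methoxycarbonyl)methyl member): the difference goes from +1.1 kcal/mol to +0.5 kcal/mol, a change of 0.6 kcal/mol. For 196 pairs from 185 reactions of the class, by size, reaction energies shift by 1.9 kcal/mol in the median and differences change by 0.4 kcal/mol; eight in ten differences change by no more than 0.7 kcal/mol; a lower member can be named in the gas phase in 145 pairs: in the conductor-like model of acetonitrile the same member is lower in 135, the other in none, and the call is too close in 10; this pair was itself counted. Looking ahead to the next pair of this class, the difference in the gas phase serves as the estimate in the conductor-like model of acetonitrile, to within 0.7 kcal/mol eight times out of ten; the ranking is kept in 135 of 145 ranked pairs; one reaction energy alone shifts by 1.9 kcal/mol in the median, at least double the 0.4 kcal/mol of a difference; the accuracy of the continuum model is not what these counts test. This pair's own difference changes by 0.6 kcal/mol between the two settings, within the rule's 0.7 kcal/mol; the cyclobutyl member lies lower in the gas phase, while in the conductor-like model of acetonitrile no lower member can be named.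

How often such an estimate holds was counted on some computed cases of the class; for further cases it may hold less often.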